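`[CH2-][C:6]1=[N:7][CH2:5][N+:1]1(C)C`

At the saddle point the reacting atoms N1, C5, N7 and C6 form a ring of four atoms, and every bond that changes in this step lies among them, except the one from C6 to the exocyclic methylene carbon. The reactant `[CH2-][C:6]1=[N:7][CH2:5][N+:1]1(C)C` carries a formal positive charge on N1, which bears two methyl groups, and a formal negative charge on the methylene carbon attached to C6. The product `C=[C:6]([N:7]=[CH2:5])[N:1](C)C` is an open chain with no formal charges. Read from the drawn structures, N1-C5 breaks, C6-N7 drops to a single bond, and C5-N7 rises to a double bond. The exocyclic methylene carbon ends up doubly bonded to C6, while N1 stays attached to C6 as a dimethylamino group. C5 leaves as the terminal methylene of the new imine.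

The case is of interest here for one narrow reason. The saddle point and the minima on both sides of it were optimised once, and three other levels were then applied as single points on those geometries. How high is the barrier to opening at the geometry's own level? What does each of the other levels make of it? By how much does each of them move the number? What follows concerns this one saddle point only, and it offers no ranking of the levels.

A convention is needed before any energy is quoted: the level is B3LYP-D3(BJ)/def2-SVP in the gas phase and the energies are given in electronic energy, unless something else is named; a barrier is counted from the minimum at the reactant end of the path. For the opening of the ring the calculation gives a 6.5 kcal/mol barrier in electronic energy above the minimum at the reactant end of the path at B3LYP-D3(BJ)/def2-SVP in the gas phase. With the dispersion term left out of the same functional, it gives a 6.2 kcal/mol barrier in electronic energy above the minimum at the reactant end of the path at B3LYP/def2-SVP//B3LYP-D3(BJ)/def2-SVP in the gas phase. The second functional, in the triple-zeta basis, yields a 10.9 kcal/mol barrier in electronic energy above the minimum at the reactant end of the path at M06-2X/def2-TZVP//B3LYP-D3(BJ)/def2-SVP in the gas phase. The third functional, in that same basis, yields a 10.0 kcal/mol barrier in electronic energy above the minimum at the reactant end of the path at ωB97M-V/def2-TZVP//B3LYP-D3(BJ)/def2-SVP in the gas phase.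

The reaction energies are taken in the same sequence. At the geometry's own level the calculation gives a reaction energy of -40.4 kcal/mol in electronic energy between the minima at the two ends of the path at B3LYP-D3(BJ)/def2-SVP in the gas phase. The single points give, in turn, a reaction energy of -41.0 kcal/mol in electronic energy between the minima at the two ends of the path at B3LYP/def2-SVP//B3LYP-D3(BJ)/def2-SVP in the gas phase, a reaction energy of -35.8 kcal/mol in electronic energy between the minima at the two ends of the path at M06-2X/def2-TZVP//B3LYP-D3(BJ)/def2-SVP in the gas phase and a reaction energy of -35.5 kcal/mol in electronic energy between the minima at the two ends of the path at ωB97M-V/def2-TZVP//B3LYP-D3(BJ)/def2-SVP in the gas phase.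

There remain the shifts of the barrier against the geometry's own level. According to the calculation, going from B3LYP-D3(BJ)/def2-SVP to B3LYP/def2-SVP//B3LYP-D3(BJ)/def2-SVP, in electronic energy in the gas phase, moves the barrier, counted from the minimum at the reactant end of the path, by 0.3 kcal/mol, which counts as about the same. For the second functional, going from B3LYP-D3(BJ)/def2-SVP to M06-2X/def2-TZVP//B3LYP-D3(BJ)/def2-SVP, in electronic energy in the gas phase, raises the barrier, counted from the minimum at the reactant end of the path, by 4.4 kcal/mol. For the third, going from B3LYP-D3(BJ)/def2-SVP to ωB97M-V/def2-TZVP//B3LYP-D3(BJ)/def2-SVP, in electronic energy in the gas phase, raises the barrier, counted from the minimum at the reactant end of the path, by 3.6 kcal/mol.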